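The forecaster saw the drawn structures, the bonds that change, the level and the medium. It saw no number of the calculation: no energy, no length, no orbital. So I begin where it began, with the two molecules. Partner A is `C[N-:6][N+:4]#[C:2]C(=O)OC`, which bears C2, N4 and N6, and partner B is `[CH:8]#[C:3]OC`, which bears C3 and C8. As drawn, from left to right, this step is a 1,3-dipolar cycloaddition of a nitrile imine to an alkyne.

I read off the atoms. C2 carries the ester group. N4 sits between C2 and N6, with a positive formal charge. N6 carries the methyl group and a negative formal charge. In partner B, C3 carries the methoxy group and C8 carries a hydrogen. C3 and C8 share a triple bond as drawn. Two bonds must form: C2-C8 and N6-C3. The product ring has five atoms: C2, N4, N6, C3 and C8. Each group stays on its atom.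

Now the forecaster's reasoning. The forecaster reasoned that the new ring would make the step strongly exothermic. The forecaster thought that the linear dipole would have to bend, and it expected some repulsion to build before the new bonds paid off. The forecaster judged that these costs would set its figure for the barrier above the separated molecules. The forecaster reasoned that the methoxy group on C3 would push density onto C8. The ester group on C2 should pull density away from C2. The forecaster concluded that the C2-C8 contact should be the shorter one, while N6 should approach C3 from further away. It expected the release of energy to put the saddle point early, with both forming bonds long.

Now the numbers. What follows is electronic energy at ωB97M-V/def2-TZVP on geometries from B3LYP-D3(BJ)/def2-SVP in the gas phase wherever nothing else is named, with each barrier counted from the separated molecules.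

I take the overall change first. For the whole step the calculation places a reaction energy in electronic energy between the separate, relaxed molecules of the two sides at ωB97M-V/def2-TZVP//B3LYP-D3(BJ)/def2-SVP in the gas phase that comes to -124.6 kcal/mol. How high is the climb on the way there? On the geometries optimised at B3LYP-D3(BJ)/def2-SVP, the saddle point's and those of the minima on both sides, the barrier in electronic energy above the separated molecules in the gas phase comes to 4.5 kcal/mol at B3LYP/6-31G(d), 3.9 kcal/mol at B3LYP-D3(BJ)/def2-TZVP and 7.6 kcal/mol at ωB97M-V/def2-TZVP. The blind forecast of 11.0 kcal/mol for the barrier in electronic energy above the separated molecules at ωB97M-V/def2-TZVP//B3LYP-D3(BJ)/def2-SVP in the gas phase came out 3.4 kcal/mol too high.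

Next I split the saddle point into its two partners. I compare what each one pays: the electronic distortion energy of partner B at B3LYP-D3(BJ)/def2-SVP in the gas phase, 3.0 kcal/mol, is smaller than that of partner A, 8.9 kcal/mol. Their contact brings an electronic interaction energy of -11.9 kcal/mol between the two distorted partners at the transition state at B3LYP-D3(BJ)/def2-SVP in the gas phase. Two frontier pairings are on offer. The gap from the HOMO of partner A to the LUMO of partner B at B3LYP-D3(BJ)/def2-SVP, 7.9 eV, is larger than the gap from the HOMO of partner B to the LUMO of partner A at B3LYP-D3(BJ)/def2-SVP, 5.4 eV.

Now the geometry of the saddle point. I start with the carbon-carbon contact. The optimised structure has a C2-C8 distance of 2.20 Å at the transition state. The forecast of 2.15 Å for C2-C8 came out 0.05 Å too short, which counts as a hit. On to the nitrogen-carbon contact, where the structure shows an N6-C3 distance of 3.26 Å. The forecast of 2.50 Å for N6-C3 came out 0.76 Å too short. The yardstick comes from the finished ring, with a C2-C8 distance of 1.42 Å at the product end of the path and an N6-C3 distance of 1.37 Å.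

One question remains: how far has each bond changed at the saddle point? Bond orders are Wiberg bond orders in the IAO basis and charges are IAO charges, at B3LYP-D3(BJ)/def2-SVP. The two forming bonds carry a bond order of 0.24 for C2-C8 at the transition state and a bond order of 0.05 for N6-C3. The other three changing bonds stand at a bond order of 1.52 for N4-N6, a bond order of 1.97 for C2-N4 and a bond order of 2.50 for C8-C3. C2-C8 stands at 19% of its change in bond order, and N6-C3 stands at 4% of its change in bond order. The two forming bonds have made 12% of their change in bond order on average. Charge moves as well: partner A has taken up 0.12 e of charge at the transition state, and partner B has given up 0.12 e of charge at the transition state. Along the path N6-C3 lags behind C2-C8. The path runs in two stages through a single transition state, with no minimum between them.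

Last, the place of the saddle point on the path. The blind forecast that the transition state would be early holds: the saddle point is early.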